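Both sides of this step hold the same atoms, the same bonds and the same drawing, and a turn about one bond carries us from one side to the other. We put the molecule on the board: `C1[CH:8](C1)[c:4]1[n:2]([n:3]cc1C(N/C(=N\[H])N)=O)-[c:7]1[cH:5]ccc2ccc[cH:6][c:1]12`. Energies and coordinates come from OrbMol v2 (a neural network potential). We read outward from N2-C7, the bond joining a pyrazole ring at N2 to a naphthalene at C7. What happens here is a rotation around the bond between two aromatic rings, by way of the flat form. Now we take stock of what flanks that bond. Around N2-C7, N3 is bare, C4 bears a branched alkyl carbon, C5 bears a hydrogen and C1 belongs to a fused ring. A cyclopropyl ring hangs from the pyrazole through C8, and an acylguanidine chain sits on the ring carbon beyond C4, facing away from N2. On the naphthalene side, H6 sits on the ring carbon bonded to C1, in the second ring. We write our questions beside the drawing. Which flat form does the path take, and which atoms meet there? How far does the bond turn, and how tight do the contacts get? Does the frame around N2-C7 give way at all? What does the passage cost, and which end lies lower? The potential stands in for ωB97M-V with def2-TZVPD. We begin with the pairing. In the flat form C4 lines up with C5, and N3 with C1. The twist about N2-C7 is about 65° at the start, 5° at the saddle and about 70° at the end. At the saddle point the torsion angle C4-N2-C7-C1 comes to 173°. We look along each edge of the molecule in turn. Where C4 passes C5, C8···H5 closes to 2.17 Å at the saddle point. Where N3 passes C1, N3···H6 closes to 2.06 Å at the transition state. Then we check the frame itself. At the transition state N2-C7 comes to 1.45 Å; it is 1.43 Å at the start and 1.43 Å at the end. The angle N2-C7-C5 reads 118° at the saddle, against 119° at the start and 119° at the end. That leaves the energies for the last corner of the board. Gas-phase electronic energy is meant, counted from the first minimum, except where stated. The path takes a climb of 12.9 kcal/mol in electronic energy to the saddle point, and we write down 14.1 kcal/mol as the free energy of activation at 298 K (low modes after Grimme). The path started from a single starting conformer. End minus start is 0.1 kcal/mol in electronic energy, too little to call one the lower. The free energy of the step at 298 K comes to 0.0 kcal/mol. A second flat form, C4 beside C1, was left out.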